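The bonds to be made and broken are named by the labels of the reaction as drawn, `c1c[n:1][c:4]([N:7]=[N+:9]=[N-:6])cc1C1OCCO1>>c1c[n:1]2[n:6][n:9][n:7][c:4]2cc1C1OCCO1`. As drawn, from left to right, this step is an azide-tetrazole ring closure. The one bond to be made is N1-N6, which forms between the ring nitrogen N1 and the terminal nitrogen N6 of the azide group. None has to be broken outright: N9-N6 remains in the product as a bond of the new ring. The computed bond orders go up at C4-N7 and down at N9-N6.

The reactant, `[N-:6]=[N+:9]=[N:7][c:4]1cc(C2OCCO2)cc[n:1]1`, is a pyridine whose ring nitrogen is N1. Its ring neighbour C4 carries the azide group through N7, and the chain runs from C4 to N7, on to the central N9 and out to the terminal N6. As drawn, N7 is double-bonded to N9, and N9 is double-bonded to N6; N9 bears a formal positive charge and N6 a formal negative charge. N1 carries no substituent and has two ring neighbours, C4 and a ring carbon bearing hydrogen. C4 has three neighbours: N1, N7 and a second ring carbon bearing hydrogen. The two ring carbons that flank the pair N1 and C4 therefore each carry hydrogen.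

The other substituent of the pyridine is a dioxolane ring, a five-membered ring of two oxygens and three carbons, attached through the carbon that lies between its two oxygens. It stands on the ring carbon opposite N1, and a single ring carbon bearing hydrogen separates that position from C4.

In the product, `c1c[n:1]2[n:6][n:9][n:7][c:4]2cc1C1OCCO1`, N1 is bonded to N6, and the chain from C4 through N7 and N9 has closed on N1. A new five-membered ring of N1, N6, N9, N7 and C4 now shares the edge between N1 and C4 with the six-membered ring. The product as drawn bears its dioxolane ring on the same carbon as the reactant.

At B3LYP-D3(BJ)/def2-SVP in the gas phase: electronic energies, counted from the minimum at the reactant end of the path; a bond's progress is the share made of its change in Wiberg bond order between the path's two ends. This step's barrier is 20.4 kcal/mol and its reaction energy +0.7 kcal/mol. At the saddle point N1-N6 measures 1.99 Å (bond order 0.44). At the saddle point the forming bond has come 36% of its way; its class, 382 steps computed alike, has a median of 36%, with eight of ten from 23% to 39%: this step lies inside that span. Up to a reaction energy of +0.9 kcal/mol, their median, these steps make up the half with the lower reaction energies, with saddle points at a median of 25%; the other half at 38%: in this class the bonds have come less far at the saddle points of the steps with the lower reaction energies; this step is of the half with the lower reaction energies. Its class beside two others computed alike, in the order of their median reaction energies; each gives that median and the median of how far the bonds have come at the saddle points: 3,848 steps of the kind a Diels-Alder reaction: -34.9 kcal/mol, 35%; 37 steps of the kind a transfer of two hydrogens from formic acid to an imine, drawn as one step: -17.3 kcal/mol, 50%; this step's own class, 382 steps: +0.9 kcal/mol, 36%. Within 13 points of the median of this step's class: there lie eight of ten or more of its steps, and so much a next step of the class has to allow for; less far the lower that next step's reaction energy. On the same geometries the more reliable ωB97M-V/def2-TZVP gives this step a reaction energy of -5.0 kcal/mol. In electronic energy the step is therefore downhill, not uphill. At ωB97M-V/def2-TZVP the median reaction energy for this step's class would be about -5 kcal/mol in place of +0.9 kcal/mol, so over half of the steps counted for it are downhill, not uphill.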